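Let us begin with what the forecaster had on the desk: the structures of the two sides, the bonds that change, the level, the medium and the question asked. What was missing? Every number of the calculation. You start from the same place, so take a moment with the drawing before we go on.

Look at the reaction as drawn: `c1cc([B:4](c2ccoc2)[C@@H:8]2[CH:2]=[CH:6][CH:3]=[CH:1]2)co1>>c1cc([B:4](c2ccoc2)[C@@H:2]2[CH:6]=[CH:3][CH:1]=[CH:8]2)co1`.

What can you read off it? The molecule has a ring of five carbons and carries two furan rings. On the left, B4 bears both furan rings and is bonded to C8. C8 is the saturated ring carbon, with B4 and one hydrogen on it, and its ring neighbours are C2 and C1. The ring double bonds on the left are C2-C6 and C3-C1, and C6-C3 is the single bond between them. Now go to the right side of the arrow. There, B4 sits on C2, and the ring double bonds are C6-C3 and C1-C8. Which bonds must change, then? B4-C2 forms and B4-C8 breaks. In the ring, C2-C6 drops to a single bond, C3-C1 drops to a single bond, C6-C3 rises to a double bond and C8-C1 rises to a double bond.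

As drawn, from left to right, this step is a [1,5]-sigmatropic shift of a boryl group around a cyclopentadiene ring.

The molecules on the two sides of this step are the same, though atoms have changed places: the step is degenerate.

Now put yourself in the forecaster's chair. How high should the climb be? The forecaster reasoned that the empty p orbital on boron would accept electron density from the ring as the old bond stretched. It thought the boryl group would stay bound through a three-center interaction along the way. The forecaster argued that the two furan rings would donate into that same empty orbital and should raise the barrier somewhat. From these two effects the forecaster guessed a figure for the barrier.

And the shape of the transition state? The forecaster pictured B4 bridging C8 and C2 at equal distances. It expected both partial bonds to be stretched beyond a normal boron-carbon single bond, by the same amount on each side. The forecaster reasoned that the forming and breaking bonds were identical by symmetry, so the transition state should be central.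

Now we turn to the calculation, and energies need a convention: unless something else is named, an energy here is an electronic energy at ωB97M-V/def2-TZVP on geometries from B3LYP-D3(BJ)/def2-SVP in the gas phase, and a barrier is counted from the reactant at its lowest located minimum.

Start with the two ends of the path, which show a 0.0 kcal/mol reaction energy in electronic energy between the separate, relaxed molecules of the two sides at ωB97M-V/def2-TZVP//B3LYP-D3(BJ)/def2-SVP in the gas phase.

How high is the climb between them? The computed path has a 6.3 kcal/mol barrier in electronic energy above the reactant at its lowest located minimum at ωB97M-V/def2-TZVP//B3LYP-D3(BJ)/def2-SVP in the gas phase. The blind forecast of 17.0 kcal/mol for the barrier in electronic energy above the reactant at its lowest located minimum at ωB97M-V/def2-TZVP//B3LYP-D3(BJ)/def2-SVP in the gas phase was 10.7 kcal/mol too high.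

What about the geometry? Take the bond that breaks. The path starts from a B4-C8 distance of 1.61 Å at the reactant end of the path and passes through a B4-C8 distance of 1.76 Å at the transition state. The forecast of 2.10 Å for B4-C8 was 0.34 Å too long.

Now take the bond that forms, beginning from the far end of the path, where the optimised structure has a B4-C2 distance of 1.61 Å at the product end of the path. Back at the saddle point, the same bond stands at a B4-C2 distance of 1.81 Å at the transition state. The forecast of 2.10 Å for B4-C2 was 0.29 Å too long. Set the two side by side: B4-C2 at the transition state, 1.81 Å, is longer than B4-C8, 1.76 Å.

Distances are one measure, and bonding is another. One convention comes in for that second measure: the bond orders are of Wiberg's kind, in the IAO basis and the charges are IAO charges, at B3LYP-D3(BJ)/def2-SVP.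

What does the saddle point look like in these terms? Around boron you find a B4-C8 bond order of 0.57 at the transition state and a B4-C2 bond order of 0.52. The ring has a C8-C1 bond order of 1.25 and a C6-C3 bond order of 1.43. Beside those stand a C2-C6 bond order of 1.30 and a C3-C1 bond order of 1.47.

How far has each boron bond come? B4-C2 has covered 56% of the way to its product bond order, while B4-C8 has covered 40% of the way to its product bond order. B4-C2 is further along than B4-C8 at the transition state. Taking the pair, the two forming and breaking bonds have made 48% of their change in bond order on average at the transition state, and the calculation reports a synchronicity of 0.84 at the transition state. The blind forecast that the transition state would be central holds: this is a central transition state.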